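`C/[N+:1]([CH2-:4])=[CH:9]\c1ccc([N+](=O)[O-])cc1.FC(F)(F)[C:3]#[CH:6]`

What does replacing the methyl group on C3 of the alkyne by a trifluoromethyl group do to the barrier and the transition state of its cycloaddition with the ylide `[CH2-:4]/[N+:1](C)=[CH:9]/c1ccc([N+](=O)[O-])cc1`?

Start from the structures. In the ylide, N1 carries a methyl group and links two carbons: C4 is a bare methylene, and C9 bears one hydrogen and the nitrophenyl ring. The alkyne is terminal: C6 bears a hydrogen and C3 bears the group that varies, as in `C#CC(F)(F)F` for the trifluoromethyl member and `C#CC` for the methyl member. The trifluoromethyl reaction is drawn as `C/[N+:1]([CH2-:4])=[CH:9]\c1ccc([N+](=O)[O-])cc1.FC(F)(F)[C:3]#[CH:6]>>C[N:1]1[CH2:4][C:3](C(F)(F)F)=[CH:6][C@@H:9]1c1ccc([N+](=O)[O-])cc1`. Two bonds form, C9-C6 and C4-C3, and the product is a ring of five atoms: N1, C4, C3, C6 and C9. C6-C3, a triple bond in the alkyne, is a double bond in the product, and N1-C9, a double bond in the ylide, becomes a single bond. The change sits directly on an atom that gains a bond, and C6 next to it gains the other one.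

The forecaster reasoned that the ylide would be a nucleophilic dipole and would react best with an alkyne whose empty orbital lay low. It reasoned that the methyl group would raise that orbital and that the trifluoromethyl group would lower it considerably. A much stronger frontier interaction should then arise with the trifluoromethyl group. The forecaster concluded that the trifluoromethyl member would have the lower barrier and guessed a size for the gap.

Now for the energies: unless the sentence names something else, read every energy as electronic energy at ωB97M-V/def2-TZVP on geometries from B3LYP-D3(BJ)/def2-SVP in the gas phase and every barrier as measured from the separated molecules. The blind forecast that the trifluoromethyl member would have the lower barrier holds: the barrier in electronic energy above the separated molecules at ωB97M-V/def2-TZVP//B3LYP-D3(BJ)/def2-SVP in the gas phase for the trifluoromethyl member, -5.3 kcal/mol, is lower than that for the methyl member, 2.7 kcal/mol. In the calculation, the barrier in electronic energy above the separated molecules at ωB97M-V/def2-TZVP//B3LYP-D3(BJ)/def2-SVP in the gas phase of the trifluoromethyl member lies 8.0 kcal/mol below that of the methyl member. As for the size of that gap, the blind forecast of 5.0 kcal/mol for the gap by which the trifluoromethyl member would lie below the other, both barriers taken in electronic energy above the separated molecules at ωB97M-V/def2-TZVP//B3LYP-D3(BJ)/def2-SVP in the gas phase, came out 3.0 kcal/mol too small.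

For the transition states, the charges are IAO charges and the bond orders are of Wiberg's kind, in the IAO basis, at B3LYP-D3(BJ)/def2-SVP. The group stands on C3. The bond to ask about next is C4-C3. The share of its change in bond order that C4-C3 has made at the transition state of the methyl member, 25%, is larger than that at the transition state of the trifluoromethyl member, 16%. C6, the neighbour of C3, takes the other new bond, C9-C6. The share of its change in bond order that C9-C6 has made at the transition state of the trifluoromethyl member, 14%, is smaller than that at the transition state of the methyl member, 21%. Taking each member alone, at the transition state of the trifluoromethyl member, C4-C3 and C9-C6 are about equally far along, and at the transition state of the methyl member, C4-C3 and C9-C6 are about equally far along. On the position along the path, the transition state is early in both members.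

At the end of the path, the reaction energy in electronic energy between the separate, relaxed molecules of the two sides at ωB97M-V/def2-TZVP//B3LYP-D3(BJ)/def2-SVP in the gas phase for the methyl member, -85.9 kcal/mol, is higher than that for the trifluoromethyl member, -94.2 kcal/mol. For comparison, the barrier in electronic energy above the separated molecules at B3LYP-D3(BJ)/def2-SVP in the gas phase for the trifluoromethyl member, -6.7 kcal/mol, is lower than that for the methyl member, 1.4 kcal/mol.

At the ylide carbons, the two members are about the same in the charge on C9 and the charge on C4, all at the transition state. The two alkyne carbons remain. The charge on C3 at the transition state of the trifluoromethyl member, -0.13 e, is more negative than that at the transition state of the methyl member, -0.05 e. The charge on C6 at the transition state of the methyl member, -0.26 e, is more negative than that at the transition state of the trifluoromethyl member, -0.18 e.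

And the charge on C6 at the transition state: does it go along with the barrier?

In this pair the lower barrier in electronic energy above the separated molecules at ωB97M-V/def2-TZVP//B3LYP-D3(BJ)/def2-SVP in the gas phase goes with the less negative charge on C6 at the transition state.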